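`Oc1cc([C@@H](n2cncn2)c2[c:7]c(OC[CH:2]=[CH2:1])c(cc2)OC)ccc1OC`

The bonds in question are C2-C7 and C1-C2, and the step as drawn is `Oc1cc([C@@H](n2cncn2)c2[c:7]c(OC[CH:2]=[CH2:1])c(cc2)OC)ccc1OC>>c12c(OC)ccc([c:7]2[C@H:2]([CH2:1])CO1)[C@H](n1ncnc1)c1cc(O)c(cc1)OC`. C2-C7 forms, joining C7, the radical carbon of the aryl ring, to C2, the inner carbon of the allyl group. C1-C2 falls to a single bond, and the radical centre of the product is the terminal methylene carbon C1. As drawn, no bond breaks. The drawing shows an attack of an aryl radical on an allyl group that makes a five-membered ring.

Which groups stand around the reacting atoms? The allyl group is attached through an oxygen atom to the ring carbon on one side of C7. The ring carbon on the other side of C7 bears a methine carbon, which carries a triazole ring and a second aryl ring. A methoxy group sits on the ring carbon beyond the one that bears the allyloxy oxygen. In the product, that oxygen atom and its methylene carbon belong to the new ring, and C1 stands outside this ring on C2.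

How far apart are C2 and C7 in the transition state, and how much has C1-C2 stretched there? The computed structure shows a C2-C7 length of 2.33 Å at the transition state, with a C1-C2 separation of 1.34 Å in the transition structure. For comparison, the two alkene carbons show a C1-C2 distance of 1.32 Å in the path's first minimum. The closed ring has C2-C7 at 1.52 Å at the product end, beside C1-C2 of length 1.48 Å at the product end of the path.

How high is the barrier, and where does the step finish? For the energies, the zero is the starting minimum, in gas-phase electronic energy. Energies and coordinates were obtained with a neural network potential, OrbMol v2. The computation gives a barrier that comes to 1.1 kcal/mol. The balance of the step is a reaction energy that comes to -35.1 kcal/mol between the minima at either end. A single starting conformer lies behind the barrier. The potential stands in for ωB97M-V/def2-TZVPD.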